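`F[C:7]F.C1C[CH:9]=[C:5](C2OCCO2)C1`

Student: What happens when a carbene carrying two fluorines meets this cyclopentene with a dioxolane ring on it, and how high is the barrier?

Tutor: Let us start with what the drawing itself tells us, and take it slowly. C7 is the carbene carbon, and the only groups on it are two fluorine atoms. C9 and C5 are the two carbons of the ring double bond. C9 carries one hydrogen and is bonded to C5 and to a ring methylene. C5 carries no hydrogen: it holds the second ring, a five-membered ring with two oxygens, attached through the carbon between those oxygens, and it has a ring methylene next to it as well. The ring that holds the double bond is also five-membered. The full reaction is `F[C:7]F.C1C[CH:9]=[C:5](C2OCCO2)C1>>F[C:7]1(F)[C@H:9]2CCC[C@@:5]12C1OCCO1`. As drawn, from left to right, this step is an addition of a singlet carbene to an alkene (cyclopropanation).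

Now read the two sides against each other. On the left, C7 is bonded to its fluorines and nothing else; on the right, it is bonded to C9 and to C5 as well. So C7-C9 forms and C7-C5 forms, and C9-C5 drops to a single bond. The product holds a three-membered ring that shares one edge with the five-membered carbon ring. The dioxolane ring stays on C5 and the two fluorines stay on C7.

Two conventions come in here. Charges are IAO charges and bond orders are Wiberg bond orders in the IAO basis. What follows is electronic energy at B3LYP-D3(BJ)/def2-SVP in the gas phase, with each barrier counted from the complex of the two partners, wherever nothing else is named.

Now we follow the path from the reactant end. The atoms to watch are C7, C9 and C5. At 26% of the stretch of the path in which the bonds change, the electronic energy at B3LYP-D3(BJ)/def2-SVP in the gas phase is 3.9 kcal/mol above the complex of the two partners, with C7-C9 at 2.23 Å (bond order 0.24), C7-C5 at 2.66 Å (0.18).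

Where along that stretch does the transition state lie? 41% of the stretch of the path in which the bonds change lies before the transition state. How high does it stand? The climb comes out as a 5.5 kcal/mol barrier at B3LYP-D3(BJ)/def2-SVP in the gas phase, in electronic energy, above the complex of the two partners. Beside it stands a 10.7 kcal/mol barrier at ωB97M-V/def2-TZVP//B3LYP-D3(BJ)/def2-SVP in the gas phase, in electronic energy, above the complex of the two partners. How far have the two forming bonds come at that saddle point? At the transition state the two forming bonds stand, on average, at 38% of their change in bond order; under 40% counts as early and over 60% as late, so it is early; the per cent of the stretch measures something else, the place on the way. The path runs in one stage.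

Look again at C7-C9 and C7-C5. At 98% of the stretch of the path in which the bonds change, the electronic energy at B3LYP-D3(BJ)/def2-SVP in the gas phase is 25.6 kcal/mol below the complex of the two partners, with C7-C9 at 1.47 Å (bond order 0.99), C7-C5 at 1.76 Å (0.80). The point at 98% of that stretch is not the path's end: its energy stands 24.0 kcal/mol above the minimum at the product end of the path. The whole step comes with a reaction energy of -49.6 kcal/mol at B3LYP-D3(BJ)/def2-SVP in the gas phase, in electronic energy, between the minima at the two ends of the path.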